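Look for the bonds to be made and the bonds to be broken, by their atom labels, in `C[N:9]=[N+:1]=[N-:8].C[C:5](C)=[CH:7]C=O>>C[N:9]1[N:1]=[N:8][C@H:7](C=O)[C:5]1(C)C`. The step drawn here, read from left to right, is a 1,3-dipolar cycloaddition of an azide to an alkene. What has to be made? Two new bonds: N9-C5 and N8-C7. What has to be broken? No pair of atoms comes apart in the drawing. N9-N1 drops to a single bond, and C5-C7 drops to a single bond. N1-N8 is drawn double on both sides of the arrow.

Now the azide, `C[N:9]=[N+:1]=[N-:8]`. It is a chain of three nitrogens. N9 carries the methyl group, N1 bears the formal positive charge, and N8, at the open end of the chain, bears the formal negative charge.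

And the alkene, `C[C:5](C)=[CH:7]C=O`? C5 carries two methyl groups and no hydrogen. C7 carries one hydrogen and the aldehyde group, and that group's carbon-oxygen double bond stays as it is drawn. So the two alkene carbons bear different groups. Which nitrogen goes to which carbon? N9, with its methyl group, forms the new bond to C5, and N8, with no group on it, forms the new bond to C7. At the saddle point the reacting atoms form a ring of five atoms.

What is new in the product, `C[N:9]1[N:1]=[N:8][C@H:7](C=O)[C:5]1(C)C`? It has a five-membered ring of three nitrogens and two carbons, and the formal charges are gone. C5 is now a ring carbon with its two methyl groups, and C7 is a stereocentre that bears the hydrogen and the aldehyde group.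

Geometries from B3LYP-D3(BJ)/def2-SVP; on them electronic energies in the gas phase, barriers from the separated molecules. Between M06-2X/def2-TZVP and ωB97M-V/def2-TZVP this step's barrier moves by -2.1 kcal/mol: from 19.6 kcal/mol to 17.5 kcal/mol. Of its class 443 steps are computed alike: for them that move has a median of -2.4 kcal/mol, and eight of ten lie between -2.7 kcal/mol and -1.9 kcal/mol: this step lies inside that span. What to allow for on a next step of this class computed alike: 0.5 kcal/mol around the barrier at M06-2X/def2-TZVP with the class's median added, as in eight of ten or more of these steps. Held against this step: the sum, 17.2 kcal/mol, lies 0.3 kcal/mol from the barrier at ωB97M-V/def2-TZVP, 17.5 kcal/mol: inside the allowance.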